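Which bonds have to be made, and which broken, in `N#C[C:6]([CH:2]=[CH2:7])=[CH2:9].C[C:3](C1CC1)=[S:8]>>C[C@@:3]1(C2CC2)[CH2:9][C:6](C#N)=[CH:2][CH2:7][S:8]1`?

As drawn, from left to right, this step is a hetero-Diels-Alder reaction of a diene with a thiocarbonyl compound.

You make two bonds: C9-C3 forms between a diene end and the thiocarbonyl carbon, and C7-S8 forms between the other diene end and sulfur. And what do you break? No atom leaves its partner here; the changes fall on the double bonds. C3-S8 drops to a single bond, C9-C6 drops to a single bond, and C2-C7 drops to a single bond, while C6-C2 rises to a double bond.

Who are the molecules? On the left you have a four-carbon diene: C9 and C7 are its methylene ends, C6 carries the cyano group, and C2 carries one hydrogen. Its partner is a thiocarbonyl compound in which C3, double-bonded to S8, carries a methyl group and a cyclopropyl group. On the right you have `C[C@@:3]1(C2CC2)[CH2:9][C:6](C#N)=[CH:2][CH2:7][S:8]1`, a single six-membered ring containing one sulfur atom. Walk along it and you meet S8, C3, C9, C6, C2 and C7. In this product C3 is a stereocentre, bearing S8, C9, the methyl group and the cyclopropyl group, and the cyano group stands on a carbon of the ring double bond.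

The energies are electronic, in the gas phase; the two levels differ in how the energy is computed, not in the structures: the geometries are those of B3LYP-D3(BJ)/def2-SVP; reaction energies are differences between the separate, relaxed molecules of the two sides.

From B3LYP-D3(BJ)/def2-SVP to B3LYP-D3(BJ)/def2-TZVP this step's reaction energy goes from -34.6 kcal/mol to -29.4 kcal/mol: the reaction energy shifts by +5.2 kcal/mol.

In this class, with 160 steps counted, the median shift is +5.4 kcal/mol, with eight of ten between +4.4 kcal/mol and +6.3 kcal/mol; this step is among those counted and lies inside that span.

With a further step of this class in hand, add 5.4 kcal/mol to its reaction energy at B3LYP-D3(BJ)/def2-SVP to estimate the one at B3LYP-D3(BJ)/def2-TZVP, allowing 1.0 kcal/mol, as far as that span reaches from the median; the margin is on the shift between the two levels alone, not on how accurate either level is.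

For this step the rule yields -34.6 kcal/mol plus 5.4 kcal/mol, that is -29.2 kcal/mol, where B3LYP-D3(BJ)/def2-TZVP gives -29.4 kcal/mol; the two values lie 0.2 kcal/mol apart, inside the margin; without the median shift the two values lie 5.2 kcal/mol apart. With the geometries unchanged, a better level, ωB97M-V/def2-TZVP, gives this step a reaction energy of -37.3 kcal/mol.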